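`C[C:6](Cl)=[C:8]=O.CC(C)[CH:4]=[O:7]>>CC(C)[C@@H:4]1[C@@:6](C)(Cl)[C:8](=O)[O:7]1`

`C[C:6](F)=[C:8]=O.CC(C)[CH:4]=[O:7]>>CC(C)[C@@H:4]1[C@@:6](C)(F)[C:8](=O)[O:7]1`

Read from left to right, both reactions drawn here are of one class: each is a [2+2] cycloaddition of a ketene with a carbonyl compound to a beta-lactone.

Both the chloro member and the fluoro member use one aldehyde, which carries an isopropyl group on its carbonyl carbon C4, with O7 as the carbonyl oxygen. The partner in each case is a ketene: C6 is the terminal carbon of the cumulated chain, C8 is its central carbon, and C8 carries the ketene oxygen. C6 bears a methyl group in both ketenes. Two bonds form, C6-C4 and C8-O7. C6-C8 drops to a single bond, and C4-O7 drops to a single bond. The isopropyl group, the methyl group and the ketene oxygen stay on the atoms that hold them in the reactants. The one group that differs is the halogen on C6: chlorine in the chloro member, fluorine in the fluoro member. This halogen sits directly on a reacting atom, which gains a bond through C6-C4. Each product is a beta-lactone with a four-membered ring. The ring runs from C4 through O7 and C8 to C6 and back to C4. C8 is the carbonyl carbon of the ring, C6 carries the methyl group and the halogen, and C4 carries the isopropyl group and a hydrogen.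

A barrier means, for both members, the height above the separated molecules; gaps of 1.0 kcal/mol or less are left uncalled; the numbers compared are electronic energies at B3LYP-D3(BJ)/def2-SVP; both media are asked on one set of geometries, optimised in the gas phase. The barriers in the gas phase are 16.5 kcal/mol for the chloro member and 15.3 kcal/mol for the fluoro member; between the two lies a gap of 1.2 kcal/mol, the fluoro member being the lower. In a conductor-like polarizable continuum model of acetonitrile the calculation gives 16.9 kcal/mol for the chloro member and 15.2 kcal/mol for the fluoro member; the fluoro member's is the lower by 1.7 kcal/mol. The change from the gas phase to the conductor-like model of acetonitrile moves the chloro member's barrier by +0.4 kcal/mol and the fluoro member's by -0.1 kcal/mol: the gap (the fluoro member's barrier less the chloro member's) goes from -1.2 kcal/mol to -1.7 kcal/mol and so moves by 0.5 kcal/mol. Among 455 counted pairs that 355 reactions of the class form, a barrier's move has a median size of 0.9 kcal/mol, a gap's move one of 0.7 kcal/mol, and eight of ten gaps move by no more than 1.5 kcal/mol; 332 of the pairs have a gap that is called in the gas phase: in the conductor-like model of acetonitrile the order is kept in 306 of these, turned round in 5 and too close to call in 21; this pair is among those counted. Where a further pair of the class comes in, take the gap in the gas phase as the estimate of the gap in the conductor-like model of acetonitrile, usually to within 1.5 kcal/mol; a barrier by itself moves by 0.9 kcal/mol in the median, more than a gap (0.7 kcal/mol) but less than twice as far; the 1.5 kcal/mol comes from the spread of the gaps' moves and holds nothing of the error of the continuum model. The gap of this pair moves by 0.5 kcal/mol, which lies within the 1.5 kcal/mol of eight in ten; and the order stands: the lower barrier is the fluoro member's in the gas phase and in the conductor-like model of acetonitrile.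

How often such an estimate holds was counted on some computed cases of the class; for further cases it may hold less often.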